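`F/[CH:4]=[CH:6]/[CH:2]=[CH2:8].C[N:9]=[O:3]`

Bonds to make and break, by label: C4-N9 forms and C8-O3 forms, and these are the two new bonds. No bond breaks outright. C4-C6 drops to a single bond, C2-C8 drops to a single bond, N9-O3 drops to a single bond, and C6-C2 rises to a double bond.

Now the two molecules, for my own reference. One is `F/[CH:4]=[CH:6]/[CH:2]=[CH2:8]`, an open-chain diene whose four carbons run C4, C6, C2, C8. C4 is one end of the chain and bears a fluorine and one hydrogen. C8 is the other end, a plain methylene. C6 and C2 are the inner carbons, each with one hydrogen. As drawn, the fluorine and C2 stand trans across the double bond at C4. The other molecule is `C[N:9]=[O:3]`, nitrosomethane: a methyl group on N9, and O3 doubly bonded to N9 with no other substituent. So the fluorine-bearing end of the diene, C4, meets the methyl-bearing N9, and the methylene end, C8, meets O3. At the transition state the reacting atoms make a ring of six atoms, C4, C6, C2, C8, O3 and N9, on the exo approach.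

The product is `C[N:9]1[C@@H:4](F)[CH:6]=[CH:2][CH2:8][O:3]1`, a six-membered ring with nitrogen and oxygen as neighbours. The fluorine stays on C4, which is now a stereocentre, drawn with one configuration, and stands between N9 and C6. The methyl group stays on N9, which is now bonded to the methyl carbon, C4 and O3. C8 is the ring methylene between C2 and O3. Neither reactant carries a formal charge, and the product carries none either.

As drawn, this reaction is a hetero-Diels-Alder reaction of a diene with a heterodienophile; a card of that class is counted over 54 such reactions that we have computed ourselves, each with a path that joins its two ends; all of them are computed here along the path that takes the exo approach, form pairings other than those of a cyclopentadiene, a furan, butadiene or a 1-substituted open-chain diene with an aliphatic aldehyde, and have 7 to 10 non-hydrogen atoms in all. At ωB97M-V/def2-TZVP//B3LYP-D3(BJ)/def2-SVP in the gas phase, all energies are electronic; a barrier counts from the separated molecules. Eight of ten barriers of the card lie between 19.9 kcal/mol and 29.4 kcal/mol; the median is 22.3 kcal/mol. How far such an estimate carries, the members show: left out in turn and given the median of the others, they are missed by 2.8 kcal/mol on the mean; for 52% of them the estimate lies within two kcal/mol. Made without this reaction, the estimate is 22.3 kcal/mol. Calculated, the barrier is 21.1 kcal/mol. Against the card's middle eight tenths this barrier lies inside the span. At 1.2 kcal/mol too high, the estimate's miss is smaller than the card's mean error of 2.8 kcal/mol. At the saddle point, C4-N9: between 1.74 Å and 2.08 Å in eight of ten of the card's reactions, 1.95 Å by the card's estimate, 1.93 Å in the calculation; C8-O3: between 2.00 Å and 2.30 Å in eight of ten of the card's reactions, 2.19 Å by the card's estimate, 2.31 Å in the calculation. The saddle point is early, judged by how far the bond changes have come.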